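Exam question: along its computed path, how does the step `COC(=O)[C:9]#[N+:6][N-:3]C.c1coc(C[C:1]#[CH:5])n1>>COC(=O)[c:9]1[n:6][n:3](C)[cH:5][c:1]1Cc1ncco1` turn its two partners into the ring on the right, where does its transition state lie, and how high is its barrier?

Two bonds have to be made, C9-C1 and N3-C5, and no bond drawn on the left has to break outright. The left partner holds a chain of three atoms, C9, N6 and N3, with a triple bond C9-N6 and a single bond N6-N3, a formal plus charge on N6 and a formal minus charge on N3. C9 carries the ester group and N3 carries a methyl group. The right partner has its triple bond between C1 and C5: C5 is the terminal carbon with its hydrogen, and C1 carries a methylene group that links it to an oxazole ring. The drawn product joins C9 to C1 and N3 to C5. It has a new ring of five atoms. The members of that ring are C9, N6, N3, C5 and C1, and the ester group on C9 and the methylene group on C1 stand on neighbouring ring atoms. On the right, C9-N6, N6-N3 and C1-C5 are all bonds of this ring, and the formal charges on N6 and N3 are gone.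

The step drawn here, read from left to right, is a 1,3-dipolar cycloaddition of a nitrile imine to an alkyne.

Unless something else is named, an energy here is an electronic energy at B3LYP-D3(BJ)/def2-SVP in the gas phase and a barrier is counted from the complex of the two partners. Bond orders are Wiberg bond orders in the IAO basis.

The atoms to watch are C9 and C1 on one side and N3 and C5 on the other. For these pairs the calculation finds that at 2% of the stretch of the path in which the bonds change, the electronic energy at B3LYP-D3(BJ)/def2-SVP in the gas phase is 11.6 kcal/mol above the complex of the two partners, with C9-C1 at 2.60 Å (bond order 0.07), N3-C5 at 2.61 Å (0.07).

Where does the transition state lie? The transition state is reached at 21% of the stretch of the path in which the bonds change. The two forming bonds have made 16% of their change in bond order at the transition state, on average: by that measure (under 40% early, over 60% late) it is early; where it lies on the way, in per cent of the stretch, is another measure.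

How high is the barrier? The step has a barrier of 14.6 kcal/mol above the complex of the two partners, in electronic energy at B3LYP-D3(BJ)/def2-SVP in the gas phase. Beside it stands a barrier of 15.3 kcal/mol above the complex of the two partners, in electronic energy at ωB97M-V/def2-TZVP//B3LYP-D3(BJ)/def2-SVP in the gas phase. The path runs in one stage.

Look again at C9-C1 and N3-C5: at 97% of the stretch of the path in which the bonds change, the electronic energy at B3LYP-D3(BJ)/def2-SVP in the gas phase is 81.8 kcal/mol below the complex of the two partners, with C9-C1 at 1.47 Å (bond order 1.19), N3-C5 at 1.48 Å (1.15). The path goes on beyond the point at 97% of that stretch: the energy there is still 22.3 kcal/mol above the minimum at the product end of the path. The calculation gives a reaction energy of -104.1 kcal/mol between the minima at the two ends of the path, in electronic energy at B3LYP-D3(BJ)/def2-SVP in the gas phase.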